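`CC(=O)[N-:1][N+:5](C)=[CH2:8].C1CC1[CH:9]=[CH2:2]`

An acetyl group stands on N1, a methyl group on N5 and a cyclopropyl group on C9 in the reaction `CC(=O)[N-:1][N+:5](C)=[CH2:8].C1CC1[CH:9]=[CH2:2]>>CC(=O)[N:1]1[N:5](C)[CH2:8][C@@H:9](C2CC2)[CH2:2]1`. The step drawn here, read from left to right, is a 1,3-dipolar cycloaddition of an azomethine imine to an alkene. The first reactant, `[CH2:8]=[N+:5](C)[N-:1]C(C)=O`, is a chain of three reacting atoms: N1 carries the negative formal charge, N5 carries the positive formal charge, and N5 is double-bonded to C8, a methylene end with two hydrogens. The second reactant, `[CH2:2]=[CH:9]C1CC1`, is a cyclopropane ring with a vinyl group: C9 is the inner alkene carbon, with one hydrogen, and C2 is the terminal methylene carbon, with two hydrogens. Two bonds form, C8-C9 and N1-C2. C8-N5 drops to a single bond, and C9-C2 drops to a single bond. The transition state of this step has the exo shape, with the cyclopropyl group as the reference group. The product, `CC(=O)[N:1]1[CH2:2][C@H:9](C2CC2)[CH2:8][N:5]1C`, holds a new five-membered ring of two nitrogens and three carbons; N1 and N5 bear no formal charge in it, and C9 has become a stereocentre. B3LYP-D3(BJ)/def2-SVP for energies, geometries and harmonic frequencies alike, ideal gases at 298.15 K and 1 atm each; in this class two molecules meet at the saddle point, and barriers count from the separated molecules. A free energy of activation holds more than the electronic barrier: the changes in zero-point energy and thermal enthalpy, and the entropy change times minus the temperature. In electronic energy the barrier is 6.9 kcal/mol, in free energy 21.6 kcal/mol: this step's correction comes to +14.7 kcal/mol. +13.9 kcal/mol is the entropy term by itself: where two molecules moved and turned freely, one unit does so at the saddle point, and the rest has become vibration. 101 of this class's steps give a median correction of +14.6 kcal/mol; their middle four fifths span +13.8 kcal/mol to +15.4 kcal/mol; the step told here lies inside that range. With 14.6 kcal/mol added, the electronic barrier met the barrier in free energy within 0.8 kcal/mol in at least four of five counted steps; the same serves for a further step of the class. The rule's answer for this step is 21.5 kcal/mol, the calculated barrier 21.6 kcal/mol; they part by 0.1 kcal/mol: inside the margin.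

How often such an estimate holds was counted on some computed cases of the class; for further cases it may hold less often.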